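Start with what sits on the reacting carbons in this reaction: `C[C:5](C#N)=[N+:7]=[N-:6].CS(=O)(=O)[C:8]#[N:3]>>CS(=O)(=O)[C:8]1=[N:3][N:6]=[N:7][C@:5]1(C)C#N`. As drawn, from left to right, this step is a 1,3-dipolar cycloaddition of a diazo compound to a nitrile.

On the left of the arrow stands the diazo compound `C[C:5](C#N)=[N+:7]=[N-:6]`. Its C5 carries a methyl group and a cyano group and is double-bonded to N7, which bears the formal positive charge. N6, at the end of the chain, bears the formal negative charge. The nitrile is `CS(=O)(=O)[C:8]#[N:3]`. Its C8 is triple-bonded to N3 and carries a methylsulfonyl group, joined through sulfur, and that sulfur also bears two oxygens and a methyl group. The cyano group on C5 is a nitrile as well, and the nitrile that reacts here is the one on C8.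

Two new bonds join the two molecules. C5-C8 forms between the two carbons, and N6-N3 forms between the terminal nitrogens. C5-N7 drops to a single bond, and C8-N3 drops to a double bond. N7-N6 is drawn as a double bond on both sides of the arrow. The formal charges of the diazo unit are gone from the drawn product.

The product, `CS(=O)(=O)[C:8]1=[N:3][N:6]=[N:7][C@:5]1(C)C#N`, holds a new five-membered ring of three nitrogens and two carbons. C5 now bears the methyl group, the cyano group, N7 and C8, four different neighbours, and is drawn as one stereocentre. C8 bears the methylsulfonyl group and stays double-bonded to N3 inside the ring. The methyl on sulfur and the cyano group come through as drawn, with their own bonds unchanged.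

The geometries come from B3LYP-D3(BJ)/def2-SVP; the barriers, electronic energies in the gas phase, count from the separated molecules. From B3LYP-D3(BJ)/def2-SVP to ωB97M-V/def2-TZVP this step's barrier goes from 5.2 kcal/mol to 11.5 kcal/mol: by +6.3 kcal/mol. That move has a median of +3.5 kcal/mol in its class (47 steps computed alike) and runs from +2.8 kcal/mol to +7.6 kcal/mol in eight of ten: this step lies inside that span. In eight of ten or more of these steps the class's median, added to the barrier at B3LYP-D3(BJ)/def2-SVP, gave the barrier at ωB97M-V/def2-TZVP to within 4.1 kcal/mol: on a next step of the class computed alike allow for that much. On this step itself 5.2 kcal/mol with the median added gives 8.7 kcal/mol, 2.8 kcal/mol from the 11.5 kcal/mol at ωB97M-V/def2-TZVP: within that allowance; without the median added the miss is 6.3 kcal/mol; this step is one of the 47 steps counted.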